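`CC(=O)OC[C:6]#[N+:9][CH-:2]/[C:1](C)=[N:4]/C1CC1`

The drawing puts an acetoxymethyl group on C6, a methyl group on C1 and a cyclopropyl group on N4: `CC(=O)OC[C:6]#[N+:9][CH-:2]/[C:1](C)=[N:4]/C1CC1>>CC(=O)OC[c:6]1[n:9][cH:2][c:1](C)[n:4]1C1CC1`. The step drawn here, read from left to right, is a ring closure of a C-imidoyl nitrile ylide to an imidazole.

The reactant holds an open chain of five atoms, running C6, N9, C2, C1, N4, with C6 and N4 at its two ends. C6 is joined to N9 by a triple bond, and N9 carries the formal positive charge. N9 is joined by a single bond to C2, which bears one hydrogen and the formal negative charge. A single bond joins C2 to C1, and C1 is joined to N4 by a double bond. In this step the two ends of the chain meet: the new bond C6-N4 forms. C6-N9 drops to a double bond, C2-C1 rises to a double bond, and C1-N4 drops to a single bond. The product holds a new five-membered ring, and both formal charges are gone. N4 now bears three single bonds, to C1, to C6 and to the cyclopropyl group, and C6 now bears both ring nitrogens, N4 and N9, beside the acetoxymethyl group.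

One level throughout, B3LYP-D3(BJ)/def2-SVP, geometries and harmonic frequencies included; 298.15 K, an ideal gas at 1 atm; in this class one molecule passes through the saddle point; each barrier is taken from the reactant at its lowest located minimum. The Gibbs free energy of activation is the electronic barrier plus the changes in zero-point energy and thermal enthalpy, plus the entropy term, which is minus the temperature times the change in entropy. This step shows 2.9 kcal/mol as electronic barrier and 4.0 kcal/mol in free energy, hence a correction of +1.1 kcal/mol. The entropy term alone comes to +1.8 kcal/mol: a single molecule keeps its translation and nearly all its rotation on the way to the saddle point. The corrections of 77 counted steps of the class have a median of +0.6 kcal/mol; four fifths lie from +0.1 kcal/mol to +1.2 kcal/mol; the step told here lies inside that range. Expect a further step's barrier in free energy to be its electronic barrier plus 0.6 kcal/mol, with a margin of 0.6 kcal/mol, as in at least four of five counted steps of the class. For this step the sum is 3.5 kcal/mol, the computed barrier 4.0 kcal/mol: a gap of 0.5 kcal/mol, inside the margin.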